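`C[C:3](=O)[C:7](C)(C)O[C:8](N)=[O:6]`

Which groups sit next to the reacting atoms? An acetyl group and a carbamate group, both held by one carbon, C7, the carbamate through its single-bonded oxygen: `C[C:3](=O)[C:7](C)(C)O[C:8](N)=[O:6]>>C[C:3](=O)[O:6][C:8]1(N)O[C:7]1(C)C`. The class of this step gathers steps that start from one molecule, drawn from two public data sets and recomputed alike, in each of which, as here, a carbon-carbon bond forms, a carbon-oxygen bond forms, a carbon-carbon bond breaks and a carbon-oxygen double bond becomes a single bond. Of a structure only the changing bonds, and which of them have an atom in common, decide on membership; 10 non-hydrogen atoms is the largest member's size.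

What is the reactant, then? It is the carbamate of a tertiary alcohol with a ketone beside the alcohol carbon. C7 bears two methyl groups, the carbamate oxygen and the acetyl carbon C3. C3 bears a methyl group and its carbonyl oxygen. C8, the carbamate carbon, bears an amino group, that same single-bonded oxygen and O6, joined by a double bond.

Which bonds change, and between which atoms? C7-C3 breaks, so the acetyl group parts from C7. C3-O6 forms, so that same acetyl group comes to rest on O6. C8-O6 drops to a single bond. C7-C8 forms, and this bond joins the two carbons that share the single-bonded oxygen. At the saddle point the reacting atoms C3, C7, C8 and O6 form a ring of four atoms.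

What is new in the product? A ring of three atoms, an oxirane, made of C7, C8 and the oxygen that already linked them. C8 now bears the amino group and an acetate oxygen, O6, beside its two ring partners, and C7 bears two methyl groups beside its own two ring partners. C3 is now the carbonyl carbon of that acetate.

Barriers from the minimum at the reactant end of the path, in electronic energy, in the gas phase, on geometries optimised at B3LYP-D3(BJ)/def2-SVP. The barrier of this step: 80.4 kcal/mol at B3LYP-D3(BJ)/def2-SVP; 81.2 kcal/mol at ωB97M-V/def2-TZVP; the move, +0.8 kcal/mol. The 119 steps of its class computed alike show -0.3 kcal/mol in the median for that change, eight of ten between -3.0 kcal/mol and +3.2 kcal/mol: this step lies inside that span. In the median the class hardly moves, by -0.3 kcal/mol: what matters is the allowance; what carries over to a next step computed alike is the barrier at B3LYP-D3(BJ)/def2-SVP plus the class's median, with an allowance of 3.5 kcal/mol, as an estimate of the barrier at ωB97M-V/def2-TZVP: of the steps counted, eight of ten or more bear that out. This step's own barriers, 80.4 kcal/mol at B3LYP-D3(BJ)/def2-SVP and 81.2 kcal/mol at ωB97M-V/def2-TZVP, differ by 0.8 kcal/mol; with the median added the sum reads 80.1 kcal/mol and misses by 1.1 kcal/mol: within the allowance; on this step the median added makes the miss larger, not smaller. This step is one of the 119 steps counted.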